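Each of the two molecules in `O=[C:9]=[CH:8]Br.O=[C:2]=[CH:4]Br>>O=[C:9]1[C@@H:8](Br)[C:2](=O)[C@@H:4]1Br` is bromoketene, `O=C=CBr`. One carbon, C9 in one molecule and C2 in the other, carries a double bond to oxygen and a double bond to its carbon neighbour. That neighbour, C8 or C4, carries one bromine atom and one hydrogen atom. Bromine thus sits directly on C8 and C4 and one atom away from C9 and C2, while oxygen sits directly on C9 and C2 and one atom away from C8 and C4. The two molecules have the same constitution, and the labels alone tell them apart. As drawn, from left to right, this step is a [2+2] cycloaddition of two ketenes to a cyclobutane-1,3-dione.

Two new carbon-carbon bonds link the molecules: C8-C2 forms between the bromine-bearing carbon of one molecule and the carbonyl carbon of the other, and C9-C4 forms between the remaining pair. C8-C9 drops to a single bond, and C4-C2 drops to a single bond. Each of the two carbon-oxygen double bonds is drawn unchanged on both sides of the arrow, and each bromine atom stays on its carbon. No atom leaves, so the product `O=C1[C@H](Br)C(=O)[C@H]1Br` holds every atom of both molecules.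

The product has a four-membered carbocycle, and its ring runs C9, C8, C2, C4 and back to C9. Each of its four ring bonds joins a carbonyl carbon to a bromine-bearing carbon. C9 and C2 stand apart, with no bond between them, and C8 and C4 likewise. C9 and C2 each end with three neighbours: one oxygen and two ring carbons. C8 and C4 each end with four neighbours: one bromine, one hydrogen and two ring carbons. Both of these carbons are stereocentres, and the product is drawn with a defined configuration at each. The new bonds C8-C2 and C9-C4 therefore lie on opposite sides of the ring. At the saddle point between these two ends, what lengths and bond orders do C8-C2 and C9-C4 have?

At B3LYP-D3(BJ)/def2-SVP in the gas phase: electronic energies, counted from the complex of the two partners; a bond's progress is the share made of its change in Wiberg bond order between the path's two ends. 16.3 kcal/mol up to the saddle point, -27.9 kcal/mol from end to end of the path. The saddle point has C8-C2 at 1.81 Å (bond order 0.55) and C9-C4 at 2.77 Å (bond order 0.09). At the saddle point the two forming bonds have come 34% of their way on the mean; its class, 68 steps computed alike, has a median of 39%, with eight of ten from 29% to 47%: this step lies inside that span. Halved at the median of their reaction energies, -27.8 kcal/mol, these steps show a median of 33% at the saddle points of the more downhill half and of 43% in the other half: in this class the bonds have come less far at the saddle points of the more downhill steps; this step is of the more downhill half. Three classes, computed alike and ordered by their median reaction energies, each with that median and, behind it, the median of how far the bonds have come at its saddle points: 120 steps of the kind an epoxidation of an alkene by a peracid (the Prilezhaev reaction): -52.6 kcal/mol, 28%; this step's own class, 68 steps: -27.8 kcal/mol, 39%; 42 steps of the kind a Chugaev elimination: +2.6 kcal/mol, 45%. Over the steps of this step's class the bond in C8-C2's place is the further along at the saddle point in 99 of every 100, the one in C9-C4's place in 1; in 0 the two are level or no call can be made; in this step C8-C2 is the further along. Within 10 points of the median of this step's class: there lie eight of ten or more of its steps, and so much a next step of the class has to allow for; less far the more downhill that next step is.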